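Read as drawn, `C=C[N:1]=[N+:8]=[N-:6].C[C:3](C1CC1)=[CH2:9]>>C=C[N:1]1[N:8]=[N:6][CH2:9][C@:3]1(C)C1CC1` brings two partners together. In `C=C[N:1]=[N+:8]=[N-:6]` a vinyl group sits on N1, and the nitrogen chain runs from N1 through N8 to N6, a terminal atom with no substituent. In `[CH2:9]=[C:3](C)C1CC1` the double bond joins C3, which bears a methyl group and a cyclopropyl group, to C9, a bare methylene. The two partners can meet in two ways. On the substituted carbon at substituted nitrogen path, N1-C3 and N6-C9 form, and the product is `C=C[N:1]1[N:8]=[N:6][CH2:9][C@:3]1(C)C1CC1`. On the substituted carbon at terminal nitrogen path, N1-C9 and N6-C3 form, and the product is `C=C[N:1]1[CH2:9][C@:3](C)(C2CC2)[N:6]=[N:8]1`. On each path C3-C9 drops to a single bond. Each product holds a ring of five atoms, with all three nitrogens in it. In both products N1-N8 is drawn as a single bond, and N8 carries a double bond to N6.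

From these structures the forecaster reasoned that the azide would be the electron-poor partner and the alkene the electron-rich one. It thought that the filled alkene orbital would have its larger lobe on C9. The forecaster expected that the empty azide orbital would have its larger lobe on N6. Matching these lobes should join N6 to C9 and leave C3 to bond with N1. The forecaster reasoned that the methyl and cyclopropyl groups would help C3 to bear a partial positive charge. The forecaster expected that the substituted carbon at substituted nitrogen path would have the lower barrier. It also guessed a size for the gap between the two.

What follows is electronic energy at ωB97M-V/def2-TZVP on geometries from B3LYP-D3(BJ)/def2-SVP in the gas phase, with each barrier counted from the separated molecules, wherever nothing else is named. The blind forecast that the substituted carbon at substituted nitrogen path would have the lower barrier holds: the barrier in electronic energy above the separated molecules at ωB97M-V/def2-TZVP//B3LYP-D3(BJ)/def2-SVP in the gas phase on the substituted carbon at substituted nitrogen path, 19.7 kcal/mol, is lower than that on the substituted carbon at terminal nitrogen path, 21.7 kcal/mol. On the size of the separation, the blind forecast of 3.0 kcal/mol for the gap by which the substituted carbon at substituted nitrogen path would lie below the other, both barriers taken in electronic energy above the separated molecules at ωB97M-V/def2-TZVP//B3LYP-D3(BJ)/def2-SVP in the gas phase, came out 1.0 kcal/mol too large, which counts as a hit.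

Set side by side, the barrier in electronic energy above the separated molecules at ωB97M-V/def2-TZVP//B3LYP-D3(BJ)/def2-SVP in the gas phase of the substituted carbon at terminal nitrogen path lies 2.0 kcal/mol above that of the substituted carbon at substituted nitrogen path. In the calculation, the substituted carbon at substituted nitrogen path is favoured over the substituted carbon at terminal nitrogen path, of the paths computed.

What sets the two transition states apart? For the bonds that form, bond orders are Wiberg bond orders in the IAO basis, at B3LYP-D3(BJ)/def2-SVP. Each pair can then be followed in turn. N1-C3 has made 28% of its change in bond order at the transition state of the substituted carbon at substituted nitrogen path, while N6-C9 has made 39% of its change in bond order. The other path can be read the same way: N1-C9 has made 33% of its change in bond order at the transition state of the substituted carbon at terminal nitrogen path, and N6-C3 has made 35% of its change in bond order. Across the pair, the mean share of their change in bond order that the two forming bonds have made at the transition state of the substituted carbon at substituted nitrogen path, 33%, and that at the transition state of the substituted carbon at terminal nitrogen path, 34%, are about the same. As for the position of the saddle points along the paths, the transition state is early in both paths. A further measure at each saddle point is the synchronicity: the synchronicity at the transition state of the substituted carbon at substituted nitrogen path, 0.83, is smaller than that at the transition state of the substituted carbon at terminal nitrogen path, 0.97.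

Beyond the saddle points lie the two products. Here the reaction energy in electronic energy between the separate, relaxed molecules of the two sides at ωB97M-V/def2-TZVP//B3LYP-D3(BJ)/def2-SVP in the gas phase on the substituted carbon at substituted nitrogen path, -30.3 kcal/mol, is higher than that on the substituted carbon at terminal nitrogen path, -34.9 kcal/mol. The two barriers have a second reading as well: the barrier in electronic energy above the separated molecules at B3LYP-D3(BJ)/def2-SVP in the gas phase on the substituted carbon at substituted nitrogen path, 12.8 kcal/mol, is lower than that on the substituted carbon at terminal nitrogen path, 15.0 kcal/mol.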